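The forecaster could see the drawn structures and the bonds that change. It could see no number at all. I start where it started, with the drawing. The reaction as drawn is `C[CH3:3].C/[N:4]=[CH:7]/N>>C[NH:4][C@@H:7](N)[CH2:3]C`. Partner A is `C[CH3:3]`, which bears C3 and H3, and partner B is `C/[N:4]=[CH:7]/N`, which bears N4 and C7. I read the atoms one at a time and commit to each. C3 carries H3 and a methyl group. N4 carries a methyl group and stands in a double bond to C7. C7 carries one hydrogen and an amino group. The product is `C[CH2:3][C@H:7](N)[NH:4]C`. Two bonds form, C7-C3 and N4-H3. One bond breaks, C3-H3. C7-N4 drops to a single bond.

Now the forecaster's reasoning, in order. The forecaster reasoned that nothing would assist this step. It expected the bond from C3 to H3 to be strong and nonpolar, with no way to lower the cost of stretching it. The forecaster thought C3 would be a poor nucleophile. It expected the amino group on C7 to make N4 a good hydrogen acceptor. The forecaster pictured C3, H3, N4 and C7 in a ring of four atoms. That ring should force the migrating hydrogen into a bent arrangement. The forecaster argued that the new bonds could not form in phase with the breaking ones. It guessed one figure for the barrier from those grounds.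

The geometry came next in its reasoning. The forecaster pictured H3 roughly midway between C3 and N4. It guessed a stretched C3-H3 from that picture. It expected the ring to constrain the approach of C3 to C7, and it guessed a length for C7-C3 from that. The forecaster reasoned that a barrier so much larger than the reaction energy should put the saddle point near the middle of the path. It guessed a central transition state.

That is the whole forecast. I turn to the calculation and take geometry, then charge, then energy. The path runs in one stage.

I begin with the bond that breaks. The path opens with C3-H3 measuring 1.10 Å at the reactant end of the path. The saddle point has C3-H3 measuring 1.60 Å at the transition state. The forecast of 1.45 Å for C3-H3 is 0.15 Å shorter than the calculated value.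

Now the carbon-carbon bond that forms. The product end has C7-C3 measuring 1.54 Å at the product end of the path, and the saddle point has C7-C3 measuring 2.37 Å at the transition state. The forecast of 2.15 Å for C7-C3 is 0.22 Å shorter than the calculated value.

One bond remains. The saddle point has N4-H3 measuring 1.23 Å, and the product end has N4-H3 measuring 1.02 Å at the product end of the path. At the saddle point, H3 lies closer to N4 than in the forecaster's roughly midway picture.

I look at the motion across the saddle point. The optimised structure carries a single imaginary frequency of 2384i cm-1. In that mode, C3-H3 makes up 57% of the stretching of the three forming and breaking bonds in the imaginary mode, and N4-H3 makes up 42% of the stretching of the three forming and breaking bonds in the imaginary mode. For the carbon-carbon bond, C7-C3 makes up 0% of the stretching of the three forming and breaking bonds in the imaginary mode.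

Next I need one convention. By bond order is meant the Wiberg bond order in the IAO basis, by charge the IAO charge, at B3LYP-D3(BJ)/def2-SVP. Charge moves between the partners, and partner A has taken up 0.15 e of charge at the transition state, while partner B has given up 0.15 e of charge at the transition state.

How far has each bond come? C7-C3 stands at 23% of its change in bond order at the transition state. For the other two, N4-H3 stands at 49% of its change in bond order, and C3-H3 stands at 73% of its change in bond order. The three forming and breaking bonds have made 48% of their change in bond order on average. The calculation also assigns a synchronicity of 0.74 at the transition state. The blind forecast that the transition state would be central holds: the saddle point is central.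

Last comes the energy, and I fix the convention for it. Unless something else is named, an energy here is an electronic energy at M06-2X/def2-TZVP on geometries from B3LYP-D3(BJ)/def2-SVP in the gas phase, and a barrier is counted from the complex of the two partners. I look at the cost of reshaping each partner. The electronic distortion energy of partner A at B3LYP-D3(BJ)/def2-SVP in the gas phase, 49.3 kcal/mol, is larger than that of partner B, 12.3 kcal/mol. The 49.3 kcal/mol of electronic energy to distort partner A, the 12.3 kcal/mol of electronic energy to distort partner B and the electronic interaction energy of 21.9 kcal/mol between them add up to the barrier of 83.5 kcal/mol in electronic energy above the separated molecules at B3LYP-D3(BJ)/def2-SVP in the gas phase. The reaction itself carries a -5.5 kcal/mol reaction energy in electronic energy between the minima at the two ends of the path at M06-2X/def2-TZVP//B3LYP-D3(BJ)/def2-SVP in the gas phase. A second functional gives an 89.3 kcal/mol barrier in electronic energy above the complex of the two partners at ωB97M-V/def2-TZVP//B3LYP-D3(BJ)/def2-SVP in the gas phase. My reference figure is an 89.4 kcal/mol barrier in electronic energy above the complex of the two partners at M06-2X/def2-TZVP//B3LYP-D3(BJ)/def2-SVP in the gas phase. The blind forecast of 75.0 kcal/mol for the barrier in electronic energy above the complex of the two partners at M06-2X/def2-TZVP//B3LYP-D3(BJ)/def2-SVP in the gas phase lies 14.4 kcal/mol under the calculated value.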